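Start with the ring of atoms in which the bonds change, and read it off the reaction as drawn: `Br[C:8](=[CH2:4])[CH:6]=[O:2].C1CO[CH:9]=[CH:3]C1>>Br[C:8]1=[CH:6][O:2][C@@H:9]2OCCC[C@@H:3]2[CH2:4]1`. As drawn, from left to right, this step is a hetero-Diels-Alder reaction of a heterodiene with an alkene. Which atoms make up that ring? At the saddle point, O2, C6, C8 and C4 of the heterodiene and C9 and C3 of the alkene stand in a ring of six atoms, and the shape of that transition state is exo.

What are you looking at in the two molecules? The heterodiene `C=C(Br)C=O` is an aldehyde with a bromine-bearing carbon next to its carbonyl carbon. The alkene `C1=COCCC1` is a cyclic ether whose ring carries one carbon-carbon double bond.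

Now go round the reacting atoms one at a time. O2 is the carbonyl oxygen, and it carries no further group. C6 is the carbonyl carbon, with one hydrogen on it. C8 stands next to C6 and bears the bromine. C4 is the terminal methylene carbon, joined to C8 by the double bond. On the alkene, C9 bears the ring oxygen and one hydrogen, while C3 bears one hydrogen and a ring methylene group. From C3, the ring of the alkene runs through three methylene groups and the ring oxygen back to C9.

What has to change? Two bonds form. C4-C3 forms between the methylene end of the heterodiene and the alkene carbon that bears the ring methylene group. O2-C9 forms between the carbonyl oxygen and the alkene carbon that bears the ring oxygen. C3-C9 drops to a single bond. C4-C8 drops to a single bond, and C6-O2 does the same. C8-C6 rises to a double bond.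

Where does that leave you? You arrive at the product `Br[C:8]1=[CH:6][O:2][C@@H:9]2OCCC[C@@H:3]2[CH2:4]1`. You can see that C9 now bears two oxygens, O2 and the ring oxygen. The bromine stays on C8, which is now a carbon of the new double bond to C6. C4 is a methylene group between C8 and C3, and C3 and C9 are drawn as stereocentres shared by the old ring and the new one.

At B3LYP-D3(BJ)/def2-SVP in the gas phase: electronic energies, counted from the complex of the two partners; a bond's progress is the share made of its change in Wiberg bond order between the path's two ends. This step's barrier is 21.5 kcal/mol and its reaction energy -26.8 kcal/mol. The saddle point has C4-C3 at 1.95 Å (bond order 0.53) and O2-C9 at 2.43 Å (bond order 0.16). There the two forming bonds have come 35% of their way on the mean; in its class, 165 steps computed alike, the median is 35% and eight of ten lie between 28% and 42%: this step lies inside that span. Halved at the median of their reaction energies, -29.0 kcal/mol, these steps show a median of 30% at the saddle points of the more downhill half and of 39% in the other half: in this class the bonds have come less far at the saddle points of the more downhill steps; this step is of the less downhill half. Three classes, computed alike and ordered by their median reaction energies, each with that median and, behind it, the median of how far the bonds have come at its saddle points: 166 steps of the kind a 1,3-dipolar cycloaddition of a nitrile ylide to an alkene: -61.9 kcal/mol, 23%; this step's own class, 165 steps: -29.0 kcal/mol, 35%; 210 steps of the kind a Diels-Alder reaction of an azine with an alkene: -7.0 kcal/mol, 42%. In 63 of every 100 steps of this step's class the bond that stands in C4-C3's place is further along at the saddle point than the one in O2-C9's, in 0 the other way round; in 37 the two are level or no call can be made; in this step C4-C3 is the further along. Eight of ten or more of the steps of this step's class keep within 7 points of its median; allow for as much on a next step of the class; less far the more downhill that next step is. At the more reliable ωB97M-V/def2-TZVP the median reaction energy for the 1,3-dipolar cycloaddition of a nitrile ylide to an alkene would be about -70 kcal/mol in place of -61.9 kcal/mol. At ωB97M-V/def2-TZVP the median reaction energy for the Diels-Alder reaction of an azine with an alkene would be about -13 kcal/mol in place of -7.0 kcal/mol.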